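`F[C:7]([CH:8]=[CH2:1])=[CH2:9].COC(=O)[CH:4]=[CH2:3]`

Fluorine on C7 and a methyl ester on C4: these are the two groups that sit right on reacting atoms in `F[C:7]([CH:8]=[CH2:1])=[CH2:9].COC(=O)[CH:4]=[CH2:3]>>COC(=O)[C@@H:4]1[CH2:9][C:7](F)=[CH:8][CH2:1][CH2:3]1`. As drawn, from left to right, this step is a Diels-Alder reaction.

The diene `[CH2:1]=[CH:8][C:7](=[CH2:9])F` is a chain of four carbons, C9, C7, C8 and C1, with double bonds C7-C9 and C1-C8 joined through the single bond C8-C7. Its two termini are methylene ends: C9 and C1 each carry two hydrogens and no substituent. The fluorine stands on the inner carbon C7, directly next to the terminus C9, and the other inner carbon, C8, bears one hydrogen. The partner is methyl acrylate, `[CH2:3]=[CH:4]C(=O)OC`, with one double bond, C3-C4. C3 is a methylene end with nothing else on it. C4 bears one hydrogen and the carbonyl carbon of the ester, and that carbonyl carbon carries the methoxy group.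

Two bonds form, C1-C3 and C9-C4, so the unsubstituted end of the partner meets C1, and the ester-bearing carbon meets the terminus next to the fluorine. C3-C4 drops to a single bond, and so do C1-C8 and C7-C9, while C8-C7 rises to a double bond. At the saddle point the reacting atoms form a ring of six atoms; the transition state is endo, with the ester's carbonyl group s-cis to the C3-C4 double bond.

The product `COC(=O)[C@H:4]1[CH2:3][CH2:1][CH:8]=[C:7](F)[CH2:9]1` is a six-membered carbocycle with one double bond, C8-C7, and the fluorine now sits on an alkene carbon of that ring. C4 has become a stereocentre, drawn as one configuration, with the ester and one hydrogen on it, and the methylene C9 links it to C7.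

Gas phase, electronic energies, barriers from the separated molecules; the geometries come from B3LYP-D3(BJ)/def2-SVP. Between B3LYP/def2-SVP and B3LYP-D3(BJ)/def2-SVP this step's barrier moves by -9.7 kcal/mol: from 20.9 kcal/mol to 11.2 kcal/mol. Its class, 3,831 steps computed alike, has a median of -10.5 kcal/mol for that change, with eight of ten from -12.3 kcal/mol to -9.0 kcal/mol: this step lies inside that span. For a next step of this class computed alike: add the class's median to the barrier at B3LYP/def2-SVP and allow for 1.8 kcal/mol: so near the sum came to the barrier at B3LYP-D3(BJ)/def2-SVP in eight of ten or more of these steps. For this step too the sum came within the allowance: 10.4 kcal/mol, 0.8 kcal/mol from its barrier at B3LYP-D3(BJ)/def2-SVP.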